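Notes to self on this one. The forecaster could see the structures and the bonds that change, plus the level, the medium and what was being asked; it could see no number of the calculation. The step as drawn: `CC(C)[C@@H]1[C@@H]([N+](=O)[O-])[C@H:6]2[C:8](=O)[O:5][C@@H:1]1[CH:9]=[CH:4]2>>O=[C:8]=[O:5].CC(C)[C@@H]1[C@@H]([N+](=O)[O-])[CH:6]=[CH:4][CH:9]=[CH:1]1`. As drawn, from left to right, this step is a retro-Diels-Alder loss of carbon dioxide from the bicyclic adduct of a 2-pyrone and an alkene.

Reading the reactant `CC(C)[C@@H]1[C@@H]([N+](=O)[O-])[C@@H:6]2[CH:4]=[CH:9][C@H:1]1[O:5][C:8]2=O`: C6 and C1 are the two bridgeheads, and three bridges join them. One bridge is C8 with its carbonyl oxygen plus O5, one is the double bond C4-C9, and one is a pair of saturated ring carbons. The saturated carbon next to C6 carries the nitro group, and the one next to C1 carries the isopropyl group. Bonds C6-C8 and C1-O5 break. That releases C8, O5 and the carbonyl oxygen as carbon dioxide, `O=[C:8]=[O:5]`, and leaves the ring `CC(C)[C@H]1[CH:1]=[CH:9][CH:4]=[CH:6][C@@H]1[N+](=O)[O-]`. As drawn, C6-C4 and C9-C1 each rise to a double bond, C4-C9 drops to a single bond, and O5-C8 rises to a double bond.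

The forecaster reasoned that the release of linear carbon dioxide would make the step strongly exothermic. That should push the transition state toward the reactant side. Both breaking bonds would still have to be substantially stretched before the new pi bonds could form, so the forecaster judged the transition state central. The forecaster thought the carbon-oxygen bond would be the weaker and more polar of the two. It reasoned that C1-O5 should therefore be stretched more than C6-C8, and it guessed a distance for each. The forecaster reasoned that neither ring substituent would conjugate with the forming diene, so their effect on the barrier should be small. The forecaster guessed a single figure for the barrier on that footing.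

Now the computed structures. The path opens with C6-C8 at 1.53 Å at the reactant end of the path and C1-O5 at 1.45 Å. Next in the calculation comes C6-C8 at 1.80 Å at the transition state. The forecast of 2.12 Å for C6-C8 came out 0.32 Å too long. On the oxygen side, the same structure shows C1-O5 at 2.16 Å. The forecast of 2.22 Å for C1-O5 came out 0.06 Å too long, which counts as a hit.

Now the electrons. By bond order is meant the Wiberg bond order in the IAO basis, by charge the IAO charge, at B3LYP-D3(BJ)/def2-SVP. The breaking pair shows C6-C8 with a bond order of 0.58 at the transition state and C1-O5 with a bond order of 0.29. The bonds bound for double-bond status carry C6-C4 with a bond order of 1.26 and C9-C1 with a bond order of 1.41, with O5-C8 with a bond order of 1.51 in the departing unit. Their counterpart in the ring shows C4-C9 with a bond order of 1.46. C6-C8 stands at 38% of its change in bond order, and C1-O5 stands at 69% of its change in bond order. On average the two breaking bonds stand at 53% of their change in bond order. As for the look of the transition state, the blind forecast that the transition state would be central holds: the transition state is central. The path runs in one stage.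

That leaves the height of the barrier. Unless something else is named, an energy here is an electronic energy at ωB97M-V/def2-TZVP on geometries from B3LYP-D3(BJ)/def2-SVP in the gas phase, and a barrier is counted from the minimum at the reactant end of the path. On the geometries optimised at B3LYP-D3(BJ)/def2-SVP, the saddle point's and those of the minima on both sides, the barrier in electronic energy above the minimum at the reactant end of the path in the gas phase comes to 31.2 kcal/mol at B3LYP-D3(BJ)/def2-SVP, 30.9 kcal/mol at B3LYP/6-31G(d), 34.9 kcal/mol at PBE0-D3(BJ)/def2-TZVP, 36.5 kcal/mol at ωB97X-D/def2-TZVP and 38.2 kcal/mol at ωB97M-V/def2-TZVP. The blind forecast of 31.0 kcal/mol for the barrier in electronic energy above the minimum at the reactant end of the path at ωB97M-V/def2-TZVP//B3LYP-D3(BJ)/def2-SVP in the gas phase came out 7.2 kcal/mol too low.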